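At the reactant end of the path, before any bond has started to change, all that can be relied on is what is drawn. On one side stands `[BH3-:9][NH3+:8]`. B9 is bonded to N8, boron carries a formal negative charge and nitrogen a formal positive one, and each of these two atoms holds three hydrogens. H9 is one of those on B9, and H8 is one of those on N8. On the other side stands `CCOC[CH:4]=[O:7]`, in which C4 is double-bonded to O7 and also carries one hydrogen and the chain with the ether oxygen.

What has to be known next is where these atoms end up. The full reaction is `[BH3-:9][NH3+:8].CCOC[CH:4]=[O:7]>>[BH2:9][NH2:8].CCOC[CH2:4][OH:7]`. On the right stand `[BH2:9][NH2:8]` and `CCOC[CH2:4][OH:7]`: B9 and N8 now hold two hydrogens each, the formal charges are gone, C4 holds the former H9, and O7 holds the former H8. Two bonds must form, H8-O7 and H9-C4. Two bonds must break, H8-N8 and B9-H9. C4-O7 drops to a single bond. So H9 moves from B9 to C4, and H8 moves from N8 to O7.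

As drawn, from left to right, this step is a transfer of two hydrogens from an amine borane to a carbonyl group.

The route is still open. A drawing of the two ends names the atoms involved and stops there, so three questions remain. How high is the barrier? Where on the path does the transition state lie? And do the two bonds that meet at H8 change as a pair, or one after the other?

Answers need agreed terms. Barriers are counted from the complex of the two partners; unless something else is named they are given in electronic energy, in the gas phase, at B3LYP-D3(BJ)/def2-SVP. The bond orders are of Wiberg's kind, in the IAO basis.

Height comes next, since a place on the path means little until the climb has a size. In the calculation the climb comes out as a barrier of 9.1 kcal/mol in electronic energy above the complex of the two partners at B3LYP-D3(BJ)/def2-SVP in the gas phase. A second level gives a barrier of 13.1 kcal/mol in electronic energy above the complex of the two partners at ωB97M-V/def2-TZVP//B3LYP-D3(BJ)/def2-SVP in the gas phase.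

That leaves the place of the saddle point. In the calculation, the transition state lies at 43% of the stretch of the path in which the bonds change. How does that place read against the bonds themselves? Judged by how far the bond changes have come, the transition state is early.

A position is still an abstraction, and a careful reader goes to the atoms. The point to inspect next lies beyond the transition state. What are the distances from H8 to N8 and O7 there, and from H9 to B9 and C4? At 50% of the stretch of the path in which the bonds change the electronic energy at B3LYP-D3(BJ)/def2-SVP in the gas phase is 7.5 kcal/mol above the complex of the two partners, with H8-O7 at 1.24 Å (bond order 0.42), H9-C4 at 1.29 Å (0.54), H8-N8 at 1.25 Å (0.47), B9-H9 at 1.44 Å (0.40).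

Now the question about the pair at H8 falls due. Along the path H8-O7 and H8-N8 change together. Where does each of the two reach its midpoint? H8-O7 is half changed at 50% of the stretch of the path in which the bonds change, and H8-N8 is half changed at 51% of that stretch.

One more look is needed, at the far edge of that stretch. What remains of H8-N8 and B9-H9 there, and what lengths do H8-O7 and H9-C4 have? At 99% of the stretch of the path in which the bonds change the electronic energy at B3LYP-D3(BJ)/def2-SVP in the gas phase is 13.1 kcal/mol below the complex of the two partners, with H8-O7 at 0.97 Å (bond order 0.80), H9-C4 at 1.11 Å (0.89), H8-N8 at 1.88 Å (0.08), B9-H9 at 2.00 Å (0.06). The point at 99% of that stretch is not the path's end: its energy stands 4.1 kcal/mol above the minimum at the product end of the path. For the step as a whole the calculation gives a reaction energy in electronic energy between the minima at the two ends of the path at B3LYP-D3(BJ)/def2-SVP in the gas phase that comes to -17.2 kcal/mol.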